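`C[C@@H:2]1[N:1]=[N:6][CH2:4][CH:5]=[C:9]1Cl>>C/[CH:2]=[C:9](\Cl)[CH:5]=[CH2:4].[N:1]#[N:6]`

`C[C@@H:2]1[N:1]=[N:6][CH2:4][CH:5]=[C:9]1c1ccoc1>>C/[CH:2]=[C:9](\c1ccoc1)[CH:5]=[CH2:4].[N:1]#[N:6]`

The pair shown is made of two reactions of a single class: each time, from left to right as drawn, a retro-Diels-Alder loss of dinitrogen from a 3,6-dihydropyridazine to a diene.

Both reactions share the same ring and the same bond changes. Each left-hand side is a single molecule, a six-membered ring holding two neighbouring nitrogens and one carbon-carbon double bond. Each right-hand side is two molecules, an open-chain diene and dinitrogen. By the labels, the ring runs C2, N1, N6, C4, C5, C9 and back to C2, with a methyl group on C2. The bonds C2-N1 and C4-N6 break, and the ring is gone. C2-C9 rises to a double bond, and so does C5-C4, while C9-C5 drops to a single bond. N6-N1 rises to a triple bond, and that pair of atoms is the dinitrogen. The one group changed stands on C9: the chloro member carries the chloro group there, the 3-furyl member the 3-furyl group. On both sides the group sits on C9, an atom whose bonds change, and right next to C2, which has its bond to nitrogen on the left-hand side alone. C4, the other carbon bonded to nitrogen, is further off, with C5 in between. On the right-hand side C9 is an inner carbon of the diene.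

The same structures, those optimised at B3LYP-D3(BJ)/def2-SVP, are used at both levels; only the level changes; the reaction energies stay electronic and in the gas phase; two reaction energies within 1.0 kcal/mol of each other are too close to call; otherwise the more negative one is named as the lower; both reaction energies are defined alike: the difference between the separate, relaxed molecules of the two sides, with the left-hand side subtracted.

The chloro member's reaction energy at B3LYP-D3(BJ)/def2-SVP amounts to -33.9 kcal/mol, the 3-furyl member's to -29.2 kcal/mol; the chloro member's reaction energy is the lower of the two, by 4.7 kcal/mol.

The reaction energies at B3LYP-D3(BJ)/def2-TZVP are -39.3 kcal/mol (the chloro member) and -35.4 kcal/mol (the 3-furyl member); the two differ by 3.9 kcal/mol, with the chloro member the lower.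

The difference, the 3-furyl member's reaction energy less the chloro member's, is what a formal exchange would cost or give: the 3-furyl member's reaction forwards together with the chloro member's backwards.

On going from B3LYP-D3(BJ)/def2-SVP to B3LYP-D3(BJ)/def2-TZVP the reaction energy of the chloro member shifts by -5.4 kcal/mol, the one of the 3-furyl member by -6.2 kcal/mol; with its sign, the difference is +4.7 kcal/mol before and +3.9 kcal/mol after the change, 0.8 kcal/mol apart.

For 315 counted pairs from 253 reactions of the class, this change of level shifts a reaction energy by 6.1 kcal/mol and the difference within a pair by 0.3 kcal/mol, median sizes; in eight pairs out of ten the difference changes by at most 0.7 kcal/mol; 240 pairs can be ranked at B3LYP-D3(BJ)/def2-SVP, and at B3LYP-D3(BJ)/def2-TZVP the ranking is unchanged in 224, reversed in none and lost, as too close, in 16; this pair is one of the pairs counted for the class.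

Looking ahead to the next pair of this class, the difference at B3LYP-D3(BJ)/def2-TZVP can be put equal to the one at B3LYP-D3(BJ)/def2-SVP, a rule that is off by 0.7 kcal/mol or less eight times out of ten; the lower member stays the lower in 224 of 240 pairs that can be ranked; one reaction energy alone shifts by 6.1 kcal/mol in the median, at least double the 0.3 kcal/mol of a difference; whether either level is right in itself, these counts do not say.

Carried over unchanged, this pair's difference would be off by 0.8 kcal/mol, outside the 0.7 kcal/mol allowed; at B3LYP-D3(BJ)/def2-SVP as at B3LYP-D3(BJ)/def2-TZVP, the lower reaction energy belongs to the chloro member.

How often such an estimate holds was counted on some computed cases of the class; for further cases it may hold less often.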